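Start with what sits at the reacting atoms. In the six-membered ring of `O=c1o[cH:4][cH:7][cH:1][cH:6]1`, C4 carries one hydrogen and is bonded to the ring oxygen, C6 carries one hydrogen and is bonded to the ring carbonyl carbon, and C7 and C1 lie between them. In `C[C:3](C)=[CH:2]C=O`, C3 carries two methyl groups, and C2 carries one hydrogen and the aldehyde group. The product side is one molecule, `C[C:3]1(C)[C@H:4]2OC(=O)[C@H:6]([CH:1]=[CH:7]2)[C@@H:2]1C=O`.

The step drawn here, read from left to right, is a Diels-Alder reaction of a 2-pyrone with an alkene.

Two new carbon-carbon bonds join the two molecules: C6-C2 forms and C4-C3 forms. C2-C3 drops to a single bond. In the old pyrone ring, C7-C4 drops to a single bond, C6-C1 drops to a single bond, and C1-C7 rises to a double bond. The product is a bicyclic lactone: C3, C4, C7, C1, C6 and C2 make up a six-membered carbon ring, and the ring oxygen and the carbonyl carbon bridge C4 and C6. Note the new neighbours: C3 now has four carbons around it, its two methyl groups plus C2 and C4. C2 has the aldehyde group, one hydrogen, C3 and C6.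

The two levels differ in how the energy is computed, not in the structures: the geometries are those of B3LYP-D3(BJ)/def2-SVP; all energies are electronic energies in the gas phase; a reaction energy is the difference between the separate, relaxed molecules of the two sides.

This step's reaction energy is -18.6 kcal/mol at B3LYP-D3(BJ)/def2-SVP and -12.1 kcal/mol at B3LYP-D3(BJ)/def2-TZVP: the reaction energy shifts by +6.5 kcal/mol.

For this class (317 counted steps), the median shift is +7.0 kcal/mol, with eight of ten between +6.2 kcal/mol and +8.4 kcal/mol; among those counted, this step lies inside that span.

For a further step of this class, its reaction energy at B3LYP-D3(BJ)/def2-SVP plus 7.0 kcal/mol stands for the one at B3LYP-D3(BJ)/def2-TZVP, usually to within 1.4 kcal/mol (how far that span reaches from its median); such a margin covers the move from one level to the other and says nothing of the error left at the second.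

Applied to this step, the rule turns -18.6 kcal/mol into -11.6 kcal/mol (plus 7.0 kcal/mol), against -12.1 kcal/mol at B3LYP-D3(BJ)/def2-TZVP; the difference, 0.5 kcal/mol, is inside the margin.

How often such an estimate holds was counted on some computed cases of the class; for further cases it may hold less often.

B3LYP-D3(BJ)/def2-TZVP puts this step's reaction energy too high: on the same geometries ωB97M-V/def2-TZVP gives -26.0 kcal/mol.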